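This case begins from one drawn line, `COc1ccccc1[C:1]1=[C:8](C(F)(F)F)[CH2:3][C:9](=[O:2])[CH2:6]1>>COc1ccccc1[C:1]([C:8](C(F)(F)F)=[CH2:3])=[CH2:6].[C-:9]#[O+:2]`. The forecaster's first thought was that the two single bonds from the carbonyl carbon C9 would break in one event. The ring of the reactant has five members: C1, C8, C3, C9 and C6. The drawn double bond joins C1 and C8. C1 carries the aryl group with its methoxy substituent, C8 carries the trifluoromethyl group, and the methylene ends C3 and C6 flank the carbonyl carbon. Across the arrow, C3-C9 and C6-C9 break, C3-C8 and C1-C6 each rise to a double bond, C8-C1 drops to a single bond, and C9 and O2 leave as carbon monoxide. As drawn, from left to right, this step is a cheletropic loss of carbon monoxide from a cyclic ketone to a diene.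

The forecaster reasoned that only the gain of conjugation and the strong carbon-oxygen triple bond would pay for breaking two carbon-carbon single bonds at once. It expected the substituents to shift the barrier only modestly. It thought that the aryl group on C1 would conjugate with the forming diene and stabilise the transition state to a lesser extent than the product. It thought that the trifluoromethyl group on C8 would slightly destabilise the side of the departing carbonyl carbon nearest to it. It concluded that the barrier should lie below what one would guess for the bare ring. The forecaster pictured a partly opened ring at the transition state, with C9 pulled away from both methylenes and the carbon-oxygen bond shortening toward a triple bond. The two breaking bonds should be unequal, the forecaster argued. It expected C3-C9 to be the longer of the two. It reasoned that C9 should stay bonded to C6 and so keep the departing carbon monoxide away from the electron-poor end. The forecaster reasoned that a step uphill but not steeply so, with both bonds partly broken, should have its transition state near the middle of the path.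

For the numbers that come now, the level is ωB97M-V/def2-TZVP//B3LYP-D3(BJ)/def2-SVP in the gas phase and the energies are given in electronic energy, unless something else is named; a barrier is counted from the reactant at its lowest located minimum. Across the whole step the calculation has a reaction energy in electronic energy between the separate, relaxed molecules of the two sides at ωB97M-V/def2-TZVP//B3LYP-D3(BJ)/def2-SVP in the gas phase that comes to 26.5 kcal/mol. The climb to the saddle point comes out as a barrier of 57.5 kcal/mol in electronic energy above the reactant at its lowest located minimum at ωB97M-V/def2-TZVP//B3LYP-D3(BJ)/def2-SVP in the gas phase. The blind forecast of 46.0 kcal/mol for the barrier in electronic energy above the reactant at its lowest located minimum at ωB97M-V/def2-TZVP//B3LYP-D3(BJ)/def2-SVP in the gas phase lies 11.5 kcal/mol under the calculated value.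

The path runs in one stage, and its saddle point has a single imaginary frequency of 498i cm-1. Geometry comes next. The carbonyl carbon sets out with a C3-C9 distance of 1.53 Å at the reactant end of the path and a C6-C9 distance of 1.53 Å. The optimised saddle point has a C3-C9 distance of 2.10 Å at the transition state. The forecast of 2.25 Å for C3-C9 is 0.15 Å longer than the calculated value and counts as a hit. On the other side of C9 the same structure has a C6-C9 distance of 2.13 Å. The forecast of 2.10 Å for C6-C9 is 0.03 Å shorter than the calculated value and counts as a hit. C3-C9 at the transition state, 2.10 Å, and C6-C9, 2.13 Å, are about the same. The mode itself divides the motion: of the stretching of the two breaking bonds in the imaginary mode, C3-C9 makes up 52%.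

Charges are IAO charges and bond orders are Wiberg bond orders in the IAO basis, at B3LYP-D3(BJ)/def2-SVP. At the saddle point the bonds to C9 stand with a C3-C9 bond order of 0.42 at the transition state and a C6-C9 bond order of 0.40. The three carbon-carbon bonds of the remaining chain show a C3-C8 bond order of 1.40, a C8-C1 bond order of 1.34 and a C1-C6 bond order of 1.41. The departing fragment has a C9-O2 bond order of 2.26. Across the path the calculation sets C9 with a charge of 0.40 e at the reactant end of the path beside C9 with a charge of 0.22 e at the transition state. C3-C9 has made 57% of its change in bond order, and C6-C9 has made 59% of its change in bond order. C6-C9 and C3-C9 are about equally far along at the transition state. On average the two breaking bonds stand at 58% of their change in bond order at the transition state. As to the place of the saddle point on the path, the blind forecast that the transition state would be central holds: the transition state is central.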